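The bonds to be made and broken stand in the labelled reaction `[CH:3]#[N+:2][S-:6].CS(=O)(=O)[C:1]#[N:7]>>CS(=O)(=O)[c:1]1[s:6][n:2][cH:3][n:7]1`. As drawn, from left to right, this step is a 1,3-dipolar cycloaddition of a nitrile sulfide to a cyano group. The left side holds two molecules. The nitrile sulfide `[CH:3]#[N+:2][S-:6]` is a chain of three heavy atoms, C3, N2 and S6, drawn with a positive formal charge on N2 and a negative formal charge on S6. The partner `CS(=O)(=O)[C:1]#[N:7]` is methanesulfonyl cyanide, whose cyano group consists of C1 and N7. The right side holds one molecule, the thiadiazole `CS(=O)(=O)[c:1]1[n:7][cH:3][n:2][s:6]1`, a five-membered ring drawn with no formal charges. C3-N7 forms, joining the carbon end of the nitrile sulfide to the cyano nitrogen. S6-C1 forms, joining the sulfur to the cyano carbon. The triple bonds C3-N2 and N7-C1 of the left side stand as ring bonds on the right side, and no link between two atoms is lost. The reacting carbon C1 bears the methylsulfonyl group, and the reacting carbon C3 bears a hydrogen. Each reaction energy is the difference between the separate, relaxed molecules of the two sides: what the product side has, less what the reactant side has; energies, geometries and harmonic frequencies alike come from B3LYP-D3(BJ)/def2-SVP, gas phase; the class is one in which two molecules become one. A correction of +4.9 kcal/mol leads from this step's reaction energy of -64.4 kcal/mol in electronic energy to -59.5 kcal/mol with zero-point energy. Every vibration keeps some energy even at absolute zero, its zero-point energy; where two molecules join, part of their translation and rotation turns into new vibrations, which add to the product side's zero-point energy. For the 22,029 computed steps of whatever class in which two molecules become one, the largest with 28 non-hydrogen atoms, the median correction is +4.5 kcal/mol, four in five from +3.4 kcal/mol to +5.6 kcal/mol; so a step of no known class is estimated by its electronic reaction energy plus 4.5 kcal/mol, with 1.1 kcal/mol as the margin. That count is mostly of cycloadditions, though, and a whole class of any kind can lie outside its margin. Among 61 counted steps of this class the median correction is +3.7 kcal/mol; +3.4 kcal/mol to +4.9 kcal/mol holds four in five; the step told here stands at the upper end of that range. With the class known, add 3.7 kcal/mol to a further step's electronic reaction energy to get the one with zero-point energy, with a margin of 1.2 kcal/mol (how far that range reaches from its median); a margin here is on the correction alone, not on the reaction energy's own accuracy. Worked on this step, the rule by the count of molecules gives -59.9 kcal/mol; computed: -59.5 kcal/mol; 0.4 kcal/mol apart, inside the count's margin of 1.1 kcal/mol. By the class's rule the estimate is -64.4 kcal/mol plus 3.7 kcal/mol, or -60.7 kcal/mol: a gap of 1.2 kcal/mol to the computed -59.5 kcal/mol, inside that rule's margin of 1.2 kcal/mol; on this step the rule by the count of molecules is the closer of the two.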